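In `C[C:8](Cl)=[C:1]=O` the carbon C8 carries a methyl group and a chlorine atom and is joined by a double bond to C1, which in turn holds a doubly bonded oxygen. In `[CH:2]1=[CH:3]OCC1` the double bond C3-C2 lies inside a five-membered ring; C3 is attached directly to the ring oxygen, while C2 is attached to a methylene group. The labelled reaction is `C[C:8](Cl)=[C:1]=O.C1C[CH:2]=[CH:3]O1>>C[C@@:8]1(Cl)[C:1](=O)[C@H:3]2OCC[C@@H:2]12`.

Reading the product `C[C@@:8]1(Cl)[C:1](=O)[C@H:3]2OCC[C@H:2]21` against the two starting molecules gives the list of changes. C8-C2 forms and C1-C3 forms, so a four-membered carbon ring closes, made of C8, C1, C3 and C2 and fused to the oxygen-containing ring along the edge that C3 and C2 share. C8-C1 drops to a single bond, and C3-C2 drops to a single bond. The oxygen on C1 stays doubly bonded and becomes the ketone of the new ring. C8 keeps its methyl group and its chlorine and turns into a stereocentre with four different neighbours; C3 and C2 each keep one hydrogen and become stereocentres as well.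

The geometries of the saddle point and of the minima on both sides were optimised at B3LYP-D3(BJ)/def2-SVP in the gas phase; every other level is a single point on those geometries. How high is the barrier at the geometry's own level? What does each of the other levels give for it, and for the reaction energy? By how much does each of them differ from the starting level?

A convention comes before any energy: what follows is electronic energy at B3LYP-D3(BJ)/def2-SVP in the gas phase wherever nothing else is named, with each barrier counted from the separated molecules. For the climb to the saddle point, on the geometries optimised at B3LYP-D3(BJ)/def2-SVP, the saddle point's and those of the minima on both sides, the barrier in electronic energy above the separated molecules in the gas phase comes to 20.1 kcal/mol at B3LYP-D3(BJ)/def2-SVP, 23.5 kcal/mol at B3LYP-D3(BJ)/def2-TZVP, 25.9 kcal/mol at M06-2X/def2-TZVP and 26.5 kcal/mol at ωB97X-D/def2-TZVP.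

The reaction energies are taken in the same order of levels. The geometry's own level yields a reaction energy in electronic energy between the separate, relaxed molecules of the two sides at B3LYP-D3(BJ)/def2-SVP in the gas phase that comes to -29.9 kcal/mol. With the triple-zeta basis set the result is a reaction energy in electronic energy between the separate, relaxed molecules of the two sides at B3LYP-D3(BJ)/def2-TZVP//B3LYP-D3(BJ)/def2-SVP in the gas phase that comes to -22.9 kcal/mol. Next stands a reaction energy in electronic energy between the separate, relaxed molecules of the two sides at M06-2X/def2-TZVP//B3LYP-D3(BJ)/def2-SVP in the gas phase that comes to -27.4 kcal/mol. The remaining single point leads to a reaction energy in electronic energy between the separate, relaxed molecules of the two sides at ωB97X-D/def2-TZVP//B3LYP-D3(BJ)/def2-SVP in the gas phase that comes to -29.1 kcal/mol.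

The shifts of the barrier against the geometry's own level remain. Going from B3LYP-D3(BJ)/def2-SVP to B3LYP-D3(BJ)/def2-TZVP//B3LYP-D3(BJ)/def2-SVP, in electronic energy in the gas phase, raises the barrier, counted from the separated molecules, by 3.4 kcal/mol. Going from B3LYP-D3(BJ)/def2-SVP to M06-2X/def2-TZVP//B3LYP-D3(BJ)/def2-SVP, in electronic energy in the gas phase, raises the barrier, counted from the separated molecules, by 5.8 kcal/mol. Going from B3LYP-D3(BJ)/def2-SVP to ωB97X-D/def2-TZVP//B3LYP-D3(BJ)/def2-SVP, in electronic energy in the gas phase, raises the barrier, counted from the separated molecules, by 6.4 kcal/mol.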